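Both structures, `C[N:1]([C:2](=[O:4])C(F)F)[Si:7](C)(C)C` and `C[N:1]([C:2](=[O:4])C1OCCO1)[Si:7](C)(C)C`, carry a methyl group and a trimethylsilyl group on the nitrogen N1, and N1 is bonded to the carbonyl carbon C2, which holds the oxygen O4. Si7 is the silicon of the trimethylsilyl group, and the reaction moves it from N1 to O4. Si7-O4 forms and Si7-N1 breaks. N1-C2 rises to a double bond while C2-O4 drops to a single bond, and each member ends as a silyl imidate. The two members differ in one group only: the difluoromethyl group in one, the dioxolanyl group in the other. That group is bonded directly to C2, the atom shared by the two bonds that change order.

From the structures one would expect the question to turn on how well O4 can give a lone pair to silicon. The forecaster reasoned that a carbonyl oxygen with more electron density would lower the barrier. It expected the two fluorines of the difluoromethyl group to drain O4 and make it a poorer donor. The forecaster judged that the acetal carbon of the dioxolanyl group would pull less strongly, and, mistakenly, that its ring oxygens could give some density back; in fact that saturated carbon keeps their lone pairs out of conjugation with the carbonyl. The forecaster concluded that the difluoromethyl member would have the higher barrier by a stated amount.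

What follows is electronic energy at ωB97M-V/def2-TZVP on geometries from B3LYP-D3(BJ)/def2-SVP in the gas phase wherever nothing else is named, with each barrier counted from the reactant at its lowest located minimum. On the ordering of the two members, the blind forecast that the 1,3-dioxolan-2-yl member would have the lower barrier holds: the barrier in electronic energy above the reactant at its lowest located minimum at ωB97M-V/def2-TZVP//B3LYP-D3(BJ)/def2-SVP in the gas phase for the 1,3-dioxolan-2-yl member, 16.9 kcal/mol, is lower than that for the difluoromethyl member, 18.6 kcal/mol. The blind forecast of 2.0 kcal/mol for the gap by which the 1,3-dioxolan-2-yl member would lie below the other, both barriers taken in electronic energy above the reactant at its lowest located minimum at ωB97M-V/def2-TZVP//B3LYP-D3(BJ)/def2-SVP in the gas phase, came out 0.3 kcal/mol too large, which counts as a hit. In the calculation, the barrier in electronic energy above the reactant at its lowest located minimum at ωB97M-V/def2-TZVP//B3LYP-D3(BJ)/def2-SVP in the gas phase of the 1,3-dioxolan-2-yl member lies 1.7 kcal/mol below that of the difluoromethyl member.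

How far has Si7-O4 formed in each member at its transition state, and how far has Si7-N1 broken? Bond orders are Wiberg bond orders in the IAO basis and charges are IAO charges, at B3LYP-D3(BJ)/def2-SVP. The two members are about the same in the share of its change in bond order that Si7-O4 has made, the share of its change in bond order that Si7-N1 has made, the charge on Si7 and the charge on N1, all at the transition state. The calculation then sets O4 with a charge of -0.53 e at the transition state of the difluoromethyl member beside O4 with a charge of -0.55 e at the transition state of the 1,3-dioxolan-2-yl member. On the place of the saddle point along the path, the transition state is central in both members. For where the step ends, the reaction energy in electronic energy between the separate, relaxed molecules of the two sides at ωB97M-V/def2-TZVP//B3LYP-D3(BJ)/def2-SVP in the gas phase for the difluoromethyl member, 2.7 kcal/mol, and that for the 1,3-dioxolan-2-yl member, 2.9 kcal/mol, are about the same. Taken at the level of the geometries, the barrier in electronic energy above the reactant at its lowest located minimum at B3LYP-D3(BJ)/def2-SVP in the gas phase for the difluoromethyl member, 20.5 kcal/mol, is higher than that for the 1,3-dioxolan-2-yl member, 18.8 kcal/mol.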